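`CCC(=O)[C:1]1=[CH:7][O:8][C:3]1(C)C>>CCC(=O)[C:1]([CH:7]=[O:8])=[C:3](C)C`

`C[Si](C)(C)C[C:1]1=[CH:7][O:8][C:3]1(C)C>>C[Si](C)(C)C[C:1](=[C:3](C)C)[CH:7]=[O:8]`

The two reactions shown share their class: either one, taken from left to right as drawn, is a four-electron ring opening of a 2H-oxete.

Both members have the same core on the left-hand side: a four-membered ring of three carbons and one oxygen. In that ring, C1 and C7 share a double bond, C7 carries one hydrogen, O8 bridges C7 and C3, and C3, bonded to C1, bears two methyl groups. The right-hand side of each member has no ring: it is an open chain in which C1 carries a carbonyl group made of C7 and O8 and is doubly bonded to C3, the carbon with the two methyl groups. For both members, O8-C3 breaks. O8-C7 rises to a double bond, C1-C3 rises to a double bond, and C7-C1 drops to a single bond. The one group that is changed stands on C1, an atom whose bonds change, on both sides of each reaction. In the propanoyl member, the carbonyl carbon of the propanoyl group is bonded directly to C1, and an ethyl group is bonded to that carbonyl carbon. In the (trimethylsilyl)methyl member, a methylene carbon is bonded directly to C1, and it carries the silicon with its three methyl groups.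

Which member has the lower, that is the more negative, reaction energy is said only for differences above 1.0 kcal/mol; the structures of reactants and products were optimised once, at B3LYP-D3(BJ)/def2-SVP, and both levels use them; neither the kind of energy nor the medium changes: each number is an electronic reaction energy in the gas phase; for both members the reaction energy is taken between the reactant and the product, each at its lowest located minimum, right-hand side less left-hand side. The propanoyl member has a reaction energy of -13.4 kcal/mol at M06-2X/def2-TZVP, the (trimethylsilyl)methyl member one of -20.1 kcal/mol; the difference comes to 6.7 kcal/mol, and the lower value belongs to the (trimethylsilyl)methyl member. The propanoyl member's reaction energy at ωB97M-V/def2-TZVP amounts to -12.9 kcal/mol, the (trimethylsilyl)methyl member's to -19.5 kcal/mol; the two differ by 6.6 kcal/mol, with the (trimethylsilyl)methyl member the lower. The (trimethylsilyl)methyl member's reaction energy less the propanoyl member's equals the energy of an exchange on paper, in which the (trimethylsilyl)methyl member's reaction runs forwards and the propanoyl member's backwards. The step from M06-2X/def2-TZVP to ωB97M-V/def2-TZVP changes the reaction energy of the propanoyl member by +0.5 kcal/mol and that of the (trimethylsilyl)methyl member by +0.6 kcal/mol: the difference goes from -6.7 kcal/mol to -6.6 kcal/mol, a change of 0.1 kcal/mol. The count for this class covers 368 pairs built from 264 reactions: a reaction energy shifts by 0.3 kcal/mol in the median, a difference by 0.4 kcal/mol (sizes only); eight in ten differences change by 0.8 kcal/mol at most; a lower member can be named at M06-2X/def2-TZVP in 296 pairs: at ωB97M-V/def2-TZVP the same member is lower in 280, the other in none, and the call is too close in 16; this pair was itself counted. Looking ahead to the next pair of this class, no correction is applied: the difference at M06-2X/def2-TZVP is taken over at ωB97M-V/def2-TZVP, and eight times out of ten that misses by 0.8 kcal/mol or less; the lower member stays the lower in 280 of 296 pairs that can be ranked; for a single reaction energy the median shift, 0.3 kcal/mol, is not above the 0.4 kcal/mol by which a difference changes; the 0.8 kcal/mol reflects how the differences scatter, not how accurate either level is. The rule, applied to this pair, misses by 0.1 kcal/mol, within the 0.8 kcal/mol allowed; the (trimethylsilyl)methyl member stays the lower member, at M06-2X/def2-TZVP and at ωB97M-V/def2-TZVP.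

How often such an estimate holds was counted on some computed cases of the class; for further cases it may hold less often.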